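`CC(=O)O/[CH:1]=[CH:8]/[CH:7]=[CH2:3].C[C:6]#[C:4]C#N>>CC(=O)O[C@H:1]1[CH:8]=[CH:7][CH2:3][C:6](C)=[C:4]1C#N`

`c1csc(/[CH:1]=[CH:8]/[CH:7]=[CH2:3])c1.C[C:6]#[C:4]C#N>>C[C:6]1=[C:4](C#N)[C@H:1](c2cccs2)[CH:8]=[CH:7][CH2:3]1`

Read from left to right, both reactions drawn here are of one class: each is a Diels-Alder reaction with an alkyne as the dienophile.

Single change between the two: the group on C1. In the acetoxy member that group is an acetoxy, bonded to C1 through its ester oxygen. In the 2-thienyl member it is a five-membered sulfur ring, bonded through the ring carbon next to sulfur. Everything else is shared. Each diene is a chain of four carbons with double bonds C8-C1 and C3-C7, linked by the single bond C7-C8, and C3 is a bare methylene end. The partner is the same alkyne in both: C6-C4 is the triple bond, with a methyl group on C6 and a cyano group on C4. Two bonds form in both members, C3-C6 and C1-C4; none is drawn as breaking. C8-C1 and C3-C7 each drop to a single bond, C7-C8 rises to a double bond, and C6-C4, triple in the alkyne, is drawn double in the product. The changed group sits directly on a bond-forming atom, C1. Each product is a six-membered carbon ring running through C1, C8, C7, C3, C6 and C4, with C3 as a ring methylene and C1 holding one hydrogen and the changed group.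

The geometries come from B3LYP-D3(BJ)/def2-SVP for both levels; the kind of energy and the medium stay the same throughout: electronic energy, in the gas phase; both members' barriers are counted from the separated molecules; two barriers that lie 1.0 kcal/mol or less apart count as too close to call.

At M06-2X/def2-TZVP the barrier is 18.5 kcal/mol for the acetoxy member and 21.9 kcal/mol for the 2-thienyl member: the acetoxy member has the lower barrier, by 3.4 kcal/mol.

The barriers at ωB97M-V/def2-TZVP are 19.0 kcal/mol for the acetoxy member and 22.7 kcal/mol for the 2-thienyl member, a gap of 3.7 kcal/mol with the acetoxy member as the lower.

The barriers move by +0.5 kcal/mol for the acetoxy member and by +0.8 kcal/mol for the 2-thienyl member between M06-2X/def2-TZVP and ωB97M-V/def2-TZVP; the gap between the two, counted as the 2-thienyl member's barrier less the acetoxy member's, changes from +3.4 kcal/mol to +3.7 kcal/mol, by 0.3 kcal/mol.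

Across 107 counted pairs of 150 reactions in this class, a gap moves by 0.2 kcal/mol in the median where a barrier moves by 0.3 kcal/mol (sizes alone), and by 0.3 kcal/mol or less in eight pairs of ten; where the gap is called at M06-2X/def2-TZVP, in 65 pairs, the order holds at ωB97M-V/def2-TZVP in 62, turns in none and is too close to call in 3; the count takes in this pair too.

Should a further pair of this class come up, take the gap at M06-2X/def2-TZVP as the estimate of the gap at ωB97M-V/def2-TZVP, usually to within 0.3 kcal/mol; a barrier by itself moves by 0.3 kcal/mol in the median, more than a gap (0.2 kcal/mol) but less than twice as far; what is counted is what the change of level does to a pair's gap, not the error of either level.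

The gap of this pair moves by 0.3 kcal/mol, which lies within the 0.3 kcal/mol that covers eight cases of ten; the acetoxy member has the lower barrier at M06-2X/def2-TZVP and at ωB97M-V/def2-TZVP alike: the order holds.

How often such an estimate holds was counted on some computed cases of the class; for further cases it may hold less often.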